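The forecaster thought at once of an uncatalyzed, thermal addition of dihydrogen across a carbon-oxygen double bond, and it judged that such an addition would be hard.

What do the drawn structures settle before any energy is considered? Partner A is `[H][H]`, which bears Ha and Hb, and partner B is `CN([CH:7]=[O:9])C(N)=O`, which bears C7 and O9. In partner B, C7 carries the oxygen O9 and is joined to a nitrogen. That nitrogen also bears a methyl group and a urea carbonyl. Two bonds form in the step: C7-Ha and O9-Hb. Hb-Ha breaks, and C7-O9 drops to a single bond. The atoms C7, O9, Hb and Ha make up the ring of four atoms at the transition state, and the drawn product has a hydroxyl group on C7.

How high should the climb be? The forecaster reasoned that the Hb-Ha bond would be strong and nonpolar. It reasoned that the four-center arrangement would force the hydrogens to slide along the carbonyl with the double bond still largely intact. The forecaster judged that the nitrogen on C7 would make that carbon less electrophilic, but that its lone pair would be shared with the urea carbonyl. It concluded that the barrier should come out close to that of a plain aldehyde, slightly above it.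

Where along the path should the transition state lie? The forecaster reasoned that the Hb-Ha bond would have to be almost destroyed before the new bonds paid back. It concluded that the transition state would be late and would resemble the product more than the separated partners. Hb-Ha would be stretched well beyond its bonded value, and C7-Ha would still be long.

Now the calculation, and the path itself comes first. The optimised saddle point has a single imaginary frequency of 1972i cm-1, and the path has a single stage. Which bonds carry that motion? Hb-Ha makes up 67% of the stretching of the three forming and breaking bonds in the imaginary mode, O9-Hb makes up 30% of the stretching of the three forming and breaking bonds in the imaginary mode and C7-Ha makes up 2% of the stretching of the three forming and breaking bonds in the imaginary mode.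

What does the climb cost? Barriers are counted from the complex of the two partners; unless something else is named they are given in electronic energy, in the gas phase, at ωB97M-V/def2-TZVP//B3LYP-D3(BJ)/def2-SVP. One figure is a barrier in electronic energy above the separated molecules at B3LYP-D3(BJ)/def2-SVP in the gas phase that comes to 69.6 kcal/mol. That figure can be split between the partners and their contact. The 48.7 kcal/mol of electronic energy to distort partner A, the 16.1 kcal/mol of electronic energy to distort partner B and the electronic interaction energy of 4.8 kcal/mol between them add up to the barrier of 69.6 kcal/mol in electronic energy above the separated molecules at B3LYP-D3(BJ)/def2-SVP in the gas phase. The calculation arrives at a barrier in electronic energy above the complex of the two partners at ωB97M-V/def2-TZVP//B3LYP-D3(BJ)/def2-SVP in the gas phase that comes to 67.6 kcal/mol; the blind forecast of 78.0 kcal/mol for the barrier in electronic energy above the complex of the two partners at ωB97M-V/def2-TZVP//B3LYP-D3(BJ)/def2-SVP in the gas phase lies 10.4 kcal/mol over the calculated value.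

What lies at the far end of the path? Next comes a reaction energy of -13.9 kcal/mol in electronic energy between the minima at the two ends of the path at ωB97M-V/def2-TZVP//B3LYP-D3(BJ)/def2-SVP in the gas phase.

The geometry is the next question, and the breaking bond opens it. Hb-Ha starts from an Hb-Ha distance of 0.76 Å at the reactant end of the path and then stands at an Hb-Ha distance of 1.31 Å at the transition state. The forecast of 1.15 Å for Hb-Ha is 0.16 Å shorter than the calculated value.

On the carbon side stand a C7-Ha distance of 1.10 Å at the product end of the path and a C7-Ha distance of 2.01 Å at the transition state. The forecast of 1.45 Å for C7-Ha is 0.56 Å shorter than the calculated value.

On the oxygen side stand an O9-Hb distance of 1.11 Å and an O9-Hb distance of 0.97 Å at the product end of the path.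

What happens to the electrons along the way? Charges are IAO charges and bond orders are Wiberg bond orders in the IAO basis, at B3LYP-D3(BJ)/def2-SVP. The four reacting atoms can now be taken one at a time. Ha starts with a charge of -0.03 e on Ha at the reactant end of the path and then has a charge of -0.47 e on Ha at the transition state. Hb starts with a charge of 0.02 e on Hb at the reactant end of the path and then has a charge of 0.31 e on Hb at the transition state. O9 starts with a charge of -0.43 e on O9 at the reactant end of the path and then has a charge of -0.50 e on O9 at the transition state. C7 starts with a charge of 0.30 e on C7 at the reactant end of the path and then has a charge of 0.30 e on C7 at the transition state. Between the two molecules, partner A has taken up 0.17 e of charge at the transition state, and partner B has given up 0.17 e of charge at the transition state.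

The frontier orbitals of the two partners come next. The gap from the HOMO of partner B to the LUMO of partner A at B3LYP-D3(BJ)/def2-SVP, 9.4 eV, is smaller than the gap from the HOMO of partner A to the LUMO of partner B at B3LYP-D3(BJ)/def2-SVP, 10.9 eV.

How far has each bond come at the top of the climb? The calculation shows a bond order of 0.28 for Hb-Ha at the transition state, a bond order of 0.50 for O9-Hb and a bond order of 0.20 for C7-Ha. The carbon-oxygen bond of the carbonyl stands at a bond order of 1.23 for C7-O9. That leaves the double bond less intact than the forecaster expected. Hb-Ha has covered 72% of the way to its product bond order, and O9-Hb has covered 58% of the way to its product bond order. C7-Ha has covered 21% of the way to its product bond order. The three forming and breaking bonds have made 50% of their change in bond order on average, with a synchronicity of 0.71 at the transition state. The blind forecast that the transition state would be late does not hold: this is a central transition state.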